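`C=C/[CH:2]=[N+:5](/C)[O-:1].N#CC[C:4]#[CH:8]`

One group differs between the two reactions: the group on C2. In the vinyl member the reaction is `C=C/[CH:2]=[N+:5](/C)[O-:1].N#CC[C:4]#[CH:8]>>C=C[C@H:2]1[N:5](C)[O:1][C:4](CC#N)=[CH:8]1`, and in the 2-thienyl member it is `C/[N+:5]([O-:1])=[CH:2]/c1cccs1.N#CC[C:4]#[CH:8]>>C[N:5]1[O:1][C:4](CC#N)=[CH:8][C@H:2]1c1cccs1`. Everything else in the two drawings is alike. N5 carries a methyl group and the oxygen O1 in both, and the partner is `[CH:8]#[C:4]CC#N` in both. In that partner, C8 is the terminal carbon of the triple bond and C4 carries the cyanomethyl group.

Where does the group sit relative to the reacting atoms? Two bonds form in this step, C2-C8 and O1-C4, and C2-N5 drops to a single bond. The group is attached directly to C2, an atom that gains a bond. O1, the other atom of this molecule that gains a bond, stands two bonds away from C2, through N5.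

That leaves several questions open. What does the change do to the barrier? Does it reach C2-C8, the new bond on the atom that carries the group? Does it reach O1-C4, at the other end of the molecule? And where does the step end in each member?

How high is the barrier? Unless the sentence names something else, read every energy as electronic energy at ωB97M-V/def2-TZVP on geometries from B3LYP-D3(BJ)/def2-SVP in the gas phase and every barrier as measured from the complex of the two partners. In the calculation, going from the vinyl member to the 2-thienyl member raises the barrier in electronic energy above the complex of the two partners at ωB97M-V/def2-TZVP//B3LYP-D3(BJ)/def2-SVP in the gas phase by 2.9 kcal/mol, from 20.2 kcal/mol to 23.1 kcal/mol.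

Now the transition state of each member, where the reacting atoms form a ring of five atoms. The bond to look at is C2-C8, on the atom that carries the group, and then O1-C4. How long is each one there, and how much of its change in bond order has it made? By bond order is meant the Wiberg bond order in the IAO basis, at B3LYP-D3(BJ)/def2-SVP. The two members are about the same in the C2-C8 distance, the O1-C4 distance, the share of its change in bond order that C2-C8 has made and the share of its change in bond order that O1-C4 has made, all at the transition state.

Where on the path does the saddle point stand? The transition state is early in both members.

Both products hold the new ring of five atoms, with the varied group on C2, the cyanomethyl group on C4 and a double bond between C4 and C8. How do the two ends of the path compare? The reaction energy in electronic energy between the minima at the two ends of the path at ωB97M-V/def2-TZVP//B3LYP-D3(BJ)/def2-SVP in the gas phase for the vinyl member, -39.8 kcal/mol, is lower than that for the 2-thienyl member, -36.7 kcal/mol.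

The barriers also have a second reading. The vinyl member has a 19.2 kcal/mol barrier in electronic energy above the complex of the two partners at B3LYP-D3(BJ)/def2-SVP in the gas phase for the vinyl member. For its part, the 2-thienyl member has a 22.2 kcal/mol barrier in electronic energy above the complex of the two partners at B3LYP-D3(BJ)/def2-SVP in the gas phase for the 2-thienyl member.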